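What can be read off before any energy is known? The diene `FC(F)(F)[C:4]([CH:2]=[CH2:6])=[CH2:5]` carries the trifluoromethyl group on C4, one of its two inner carbons; C2 is the other. C5 is the methylene end bonded to C4, and C6 is the methylene end bonded to C2. The dienophile `O=C1OCC[C:9]1=[CH2:8]` has its double bond between C8 and C9. C8 is a methylene end, while C9 belongs to a five-membered ring and stands next to the carbonyl group.

Which bonds have to form? Two pairings are open. In the para pairing `FC(F)(F)[C:4]([CH:2]=[CH2:6])=[CH2:5].O=C1OCC[C:9]1=[CH2:8]>>O=C1OCC[C@@:9]12[CH2:6][CH:2]=[C:4](C(F)(F)F)[CH2:5][CH2:8]2`, C6-C9 forms and C5-C8 forms, giving `O=C1OCC[C@@]12CC=C(C(F)(F)F)CC2`. In the meta pairing `FC(F)(F)[C:4]([CH:2]=[CH2:6])=[CH2:5].O=C1OCC[C:9]1=[CH2:8]>>O=C1OCC[C@:9]12[CH2:5][C:4](C(F)(F)F)=[CH:2][CH2:6][CH2:8]2`, C6-C8 forms and C5-C9 forms, giving `O=C1OCC[C@@:9]12[CH2:8][CH2:6][CH:2]=[C:4](C(F)(F)F)[CH2:5]2`. In every path C2-C4 rises to a double bond, C6-C2 drops to a single bond, C4-C5 drops to a single bond and C8-C9 drops to a single bond. Each pairing comes in two shapes, endo and exo, which makes four paths, and in all four the reacting atoms form a ring of six atoms.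

What would one expect from the structures alone? The forecaster reasoned that the carbonyl group would pull electron density from C8 and make it the electrophilic end. The forecaster thought that the trifluoromethyl group would make the diene less nucleophilic and leave C6 as the better-donating end. C5 should be somewhat deactivated. The forecaster mistakenly inferred that the para pairing should line up the orbital coefficients well, though on those premises the match is C6 with C8, which is the meta pairing. The para pairing should keep C9 away from C4. The meta pairing would bring C9 to C5 beside the trifluoromethyl group at a cost. The forecaster judged that both para paths would lie below both meta paths. Overlap between the diene and the carbonyl group should stabilise the endo arrangement. The forecaster expected that endo would lie below exo in each pair, with a gap smaller than the one between the pairings.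

Energies are given in electronic energy at ωB97M-V/def2-TZVP//B3LYP-D3(BJ)/def2-SVP in the gas phase, unless something else is named, and a barrier is counted from the separated molecules. As to the four barriers, the blind forecast that the barriers would rise in the order the endo para path, the exo para path, the endo meta path and the exo meta path does not hold: in rising order of the barrier in electronic energy above the separated molecules at ωB97M-V/def2-TZVP//B3LYP-D3(BJ)/def2-SVP in the gas phase: the exo meta path, 14.8 kcal/mol, and the exo para path, 15.1 kcal/mol, about the same; the endo para path, 17.0 kcal/mol, and the endo meta path, 17.3 kcal/mol, about the same.

Can the two exo paths be told apart? The barrier in electronic energy above the separated molecules at ωB97M-V/def2-TZVP//B3LYP-D3(BJ)/def2-SVP in the gas phase of the exo para path and that of the exo meta path lie 0.3 kcal/mol apart, which counts as about the same. The exo meta path and the exo para path lie too close to name a winner. Where do the endo paths stand against the exo meta path? The barrier in electronic energy above the separated molecules at ωB97M-V/def2-TZVP//B3LYP-D3(BJ)/def2-SVP in the gas phase of the endo para path lies 2.2 kcal/mol above that of the exo meta path. The barrier in electronic energy above the separated molecules at ωB97M-V/def2-TZVP//B3LYP-D3(BJ)/def2-SVP in the gas phase of the endo meta path lies 2.5 kcal/mol above that of the exo meta path.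

What has to be known now is the shape of the four transition states. Charges are IAO charges and bond orders are Wiberg bond orders in the IAO basis, at B3LYP-D3(BJ)/def2-SVP. What are the lengths of the two new bonds on the meta paths? C6-C8 at the transition state of the exo meta path, 2.13 Å, is shorter than C5-C9, 2.43 Å. C5-C9 at the transition state of the endo meta path, 2.47 Å, is longer than C6-C8, 2.14 Å. And on the para paths? C6-C9 at the transition state of the exo para path, 2.52 Å, is longer than C5-C8, 2.08 Å, and at the transition state of the exo para path, C5-C8 is further along than C6-C9. C6-C9 at the transition state of the endo para path, 2.54 Å, is longer than C5-C8, 2.10 Å, and C5-C8 is further along than C6-C9 at the transition state of the endo para path. How far has each path come at its saddle point? The transition state is early in all four paths.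

Do the charges on the two diene ends tell the pairings apart? In rising order of the charge on C6 at the transition state: the endo para path, -0.27 e, and the exo para path, -0.27 e, about the same; the endo meta path, -0.24 e, and the exo meta path, -0.24 e, about the same. In rising order of the charge on C5 at the transition state: the endo meta path, -0.26 e, and the exo meta path, -0.26 e, about the same; the endo para path, -0.23 e, and the exo para path, -0.23 e, about the same.

Do the products tell the paths apart? In rising order of the reaction energy in electronic energy between the separate, relaxed molecules of the two sides at ωB97M-V/def2-TZVP//B3LYP-D3(BJ)/def2-SVP in the gas phase: the endo meta path, -51.5 kcal/mol, and the exo meta path, -51.5 kcal/mol, and the exo para path, -51.4 kcal/mol, and the endo para path, -51.3 kcal/mol, about the same.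

A sceptic asks next how far the barriers hang on the choice of method. For that, take a barrier on the exo meta path of 7.5 kcal/mol in electronic energy above the separated molecules at B3LYP-D3(BJ)/def2-SVP in the gas phase, beside a barrier on the exo para path of 7.6 kcal/mol in electronic energy above the separated molecules at B3LYP-D3(BJ)/def2-SVP in the gas phase. Then take a barrier on the endo para path of 9.5 kcal/mol in electronic energy above the separated molecules at B3LYP-D3(BJ)/def2-SVP in the gas phase, beside a barrier on the endo meta path of 10.2 kcal/mol in electronic energy above the separated molecules at B3LYP-D3(BJ)/def2-SVP in the gas phase.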